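Question: for the addition of `CC=O` to `[H]/N=C\C(=C)C`, how does the computed barrier differ among the levels of theory applied to the same set of optimised geometries?

Answer. Start from the structures as drawn, `C[CH:1]=[O:9].[H]/N=C\[C:8](C)=[CH2:6]>>[H]/N=C\[CH:8](C)[CH2:6]/[O+:9]=[C-:1]/C`. In the aldehyde `C[CH:1]=[O:9]`, C1 carries a methyl group, the hydrogen H1 and the double bond to O9. In the second molecule `[H]/N=C\[C:8](C)=[CH2:6]`, C8 carries a methyl group and the imine carbon, and it is doubly bonded to the terminal methylene carbon C6. The product `[H]/N=C\[CH:8](C)[CH2:6]/[O+:9]=[C-:1]/C` is a single chain. O9-C6 forms and joins the two molecules. C1-H1 breaks, and C8-H1 forms, so the aldehyde hydrogen ends on the substituted alkene carbon. C8-C6 drops to a single bond. In the product as drawn, O9 bears a positive formal charge and C1 a negative one. At the saddle point the reacting atoms C1, H1, C8, C6 and O9 form a ring of five atoms.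

The saddle point and the minima on both sides were optimised at B3LYP-D3(BJ)/def2-SVP in the gas phase. Two questions remain open. By how much does the barrier differ at each of the other levels? How high is it at each?

On conventions, what follows is electronic energy at B3LYP-D3(BJ)/def2-SVP in the gas phase wherever nothing else is named, with each barrier counted from the separated molecules.

Now the shifts, one level after another. For the M06-2X level, in electronic energy in the gas phase, the change from B3LYP-D3(BJ)/def2-SVP to M06-2X/def2-TZVP//B3LYP-D3(BJ)/def2-SVP raises the barrier, counted from the separated molecules, by 5.1 kcal/mol. For the remaining level, in electronic energy in the gas phase, the change from B3LYP-D3(BJ)/def2-SVP to ωB97M-V/def2-TZVP//B3LYP-D3(BJ)/def2-SVP raises the barrier, counted from the separated molecules, by 3.6 kcal/mol.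

Finally the barriers themselves, in the same order of levels: on the geometries optimised at B3LYP-D3(BJ)/def2-SVP, the saddle point's and those of the minima on both sides, the barrier in electronic energy above the separated molecules in the gas phase comes to 49.8 kcal/mol at B3LYP-D3(BJ)/def2-SVP, 54.9 kcal/mol at M06-2X/def2-TZVP and 53.4 kcal/mol at ωB97M-V/def2-TZVP.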